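The forecaster could see the structures and the bonds that change, and it could see no number of the calculation: no energy, no length, no bond order. As drawn, the step is `C[C:4](=O)[N:8](C)/[CH:2]=[N:3]/Cc1ccccc1>>C[C:4](=O)[N:3](Cc1ccccc1)/[CH:2]=[N:8]/C`. As drawn, from left to right, this step is a 1,3-shift of an acyl group between the two nitrogens of an amidine.

In the reactant the acetyl carbon C4 is bonded to N8, which also carries the methyl group and C2. C2 is doubly bonded to N3, which carries the benzyl group. In the product C4 is bonded to N3, and C2 is doubly bonded to N8. Thus C4-N3 forms and C4-N8 breaks, while N8-C2 rises to a double bond and C2-N3 drops to a single bond. Each side is an amidine with an acetyl group on one nitrogen, and the two sides differ only in whether that nitrogen carries the methyl or the benzyl group.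

Three questions lead on from these structures: how long the two partial bonds to C4 are at the transition state, where that transition state lies on the path, and how high the barrier stands. The forecaster pictured a cyclic arrangement in which C4 would be bound to both nitrogens and C2 would bridge them. The forecaster judged such a ring costly, and it judged the loss of amide conjugation a further cost. The forecaster argued that the intramolecular path and the good nucleophilicity of the imine nitrogen would hold that cost down. The forecaster reasoned that a change from one such amidine to the other would be close to thermoneutral, and that the transition state would be central. The forecaster expected the forming C4-N3 to be a little longer than the breaking C4-N8 at the transition state. The forecaster guessed a value for the barrier and for each of these two lengths.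

The transition state of the step has a single imaginary frequency of 327i cm-1. C4-N3 makes up 42% of the stretching of the two forming and breaking bonds in the imaginary mode, while C4-N8 makes up 58% of the stretching of the two forming and breaking bonds in the imaginary mode. The path begins with C4-N8 at 1.41 Å at the reactant end of the path and ends with C4-N3 at 1.41 Å at the product end of the path. For the forming bond the optimised structure has C4-N3 at 1.73 Å at the transition state, and the forecast of 1.96 Å for C4-N3 is 0.23 Å longer than the calculated value. The breaking bond comes next, with C4-N8 at 1.79 Å. The forecast of 1.90 Å for C4-N8 is 0.11 Å longer than the calculated value and counts as a hit. C4-N8 at the transition state, 1.79 Å, is longer than C4-N3, 1.73 Å. The blind forecast that C4-N3 would be the longer of the two does not hold.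

How far has each bond come? By bond order is meant the Wiberg bond order in the IAO basis, by charge the IAO charge, at B3LYP-D3(BJ)/def2-SVP. The two bonds to C4 show a bond order of 0.58 for C4-N3 at the transition state and a bond order of 0.51 for C4-N8. The two bonds to C2 show a bond order of 1.48 for N8-C2 and a bond order of 1.44 for C2-N3. C4-N3 has made 52% of its change in bond order, and C4-N8 has made 54% of its change in bond order. On average the two forming and breaking bonds stand at 53% of their change in bond order, and the calculation adds a synchronicity of 0.98 at the transition state. On the position along the path, the blind forecast that the transition state would be central holds: the transition state is central. C4-N8 and C4-N3 are about equally far along at the transition state.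

The charges can be read atom by atom. The acetyl carbon has 0.43 e on C4 at the reactant end of the path and then 0.45 e on C4 at the transition state. The methyl-bearing nitrogen has -0.16 e on N8 at the reactant end of the path and then -0.25 e on N8 at the transition state. The benzyl-bearing nitrogen has -0.33 e on N3 at the reactant end of the path and then -0.24 e on N3 at the transition state.

What remains is the energy of the step. Energies are given in free energy (harmonic, 1 M) at ωB97M-V/def2-TZVP//B3LYP-D3(BJ)/def2-SVP in the gas phase, unless something else is named, and a barrier is counted from the reactant at its lowest located minimum. Between the two sides the calculation gives a 0.1 kcal/mol reaction energy in free energy (harmonic, 1 M) between the separate, relaxed molecules of the two sides at ωB97M-V/def2-TZVP//B3LYP-D3(BJ)/def2-SVP in the gas phase. Going from the gas phase to the SMD (solvation model based on density) continuum model of acetonitrile at B3LYP-D3(BJ)/def2-SVP, in electronic energy, lowers the barrier, counted from the reactant at its lowest located minimum, by 1.2 kcal/mol. Going from the gas phase to the SMD (solvation model based on density) continuum model of toluene at B3LYP-D3(BJ)/def2-SVP, in electronic energy, moves the barrier, counted from the reactant at its lowest located minimum, by 0.6 kcal/mol, which counts as about the same. In the calculation, keeping the structures of the saddle point and of the minima on both sides as B3LYP-D3(BJ)/def2-SVP gave them, the barrier in free energy (harmonic, 1 M) above the reactant at its lowest located minimum in the gas phase is 38.8 kcal/mol at B3LYP-D3(BJ)/def2-SVP, 38.9 kcal/mol at B3LYP-D3(BJ)/6-31G(d), 41.9 kcal/mol at M06-2X/def2-TZVP, 38.5 kcal/mol at ωB97X-D/6-311+G(d,p) and 39.8 kcal/mol at ωB97M-V/def2-TZVP. The blind forecast of 30.0 kcal/mol for the barrier in free energy (harmonic, 1 M) above the reactant at its lowest located minimum at ωB97M-V/def2-TZVP//B3LYP-D3(BJ)/def2-SVP in the gas phase lies 9.8 kcal/mol under the calculated value.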